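Look at the bonds that have to be made and broken in `N#CC[C:4](=[O:2])[CH:1]=[C:10]=[O:8].FC(F)(F)/[N:6]=[CH:9]/c1ccccc1>>N#CC[C:4]1=[CH:1][C:10](=[O:8])[N:6](C(F)(F)F)[C@@H:9](c2ccccc2)[O:2]1`. Two bonds must be made: O2-C9 and C10-N6. What has to break? As drawn, no pair of atoms bonded in the reactants comes apart in the product. What changes is bond order. O2-C4 drops to a single bond, C1-C10 drops to a single bond, and C9-N6 drops to a single bond. C4-C1 rises to a double bond.

Where do these atoms sit? In `N#CC[C:4](=[O:2])[CH:1]=[C:10]=[O:8]`, C4 carries O2 as a carbonyl oxygen, along with a cyanomethyl chain and C1. C1 bears one hydrogen and a double bond to C10, and C10 has a second double bond, to O8. In `FC(F)(F)/[N:6]=[CH:9]/c1ccccc1`, N6 bears the trifluoromethyl group and a double bond to C9, and C9 bears a hydrogen and the phenyl ring.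

Now count the atoms. You get O2, C4, C1 and C10 from one partner, and C9 and N6 from the other. Which end meets which? O2 is joined to C9, and C10 is joined to N6, so a ring of six atoms closes. In `N#CC[C:4]1=[CH:1][C:10](=[O:8])[N:6](C(F)(F)F)[C@@H:9](c2ccccc2)[O:2]1` you can walk it: O2, C4, C1, C10, N6, C9 and back to O2. C10 carries O8 as a carbonyl oxygen in the product as well, and C9 now holds four different groups: O2, N6, the phenyl ring and a hydrogen. The cyano group stands outside all these changes. Everything here belongs to one step with one saddle point, reached from the complex of the two partners. How high is that saddle point?

Each number in a solvent rests on single points at the gas-phase geometries, in electronic energy at B3LYP-D3(BJ)/def2-SVP, and is set against the gas phase; the barrier is counted from the complex of the two partners; up to 0.5 kcal/mol counts as about the same. The calculation finds a barrier of 9.7 kcal/mol in the gas phase. The conductor-like model raises the barrier by 0.1 kcal/mol in acetonitrile and leaves it unchanged to the tenth of a kcal/mol in toluene: both count as about the same as in the gas phase. SMD lowers the barrier by 0.6 kcal/mol in acetonitrile and lowers it by 0.9 kcal/mol in toluene. The two continuum models part most for toluene: SMD gives a barrier 0.9 kcal/mol lower than the conductor-like model. Charges are IAO charges. The labelled atoms, as drawn, are C4 with its oxygen O2, C1 with its hydrogen, C10 with its oxygen O8, N6 with the trifluoromethyl group and C9 with the phenyl ring, and at them O2-C9 and C10-N6 form, C4-C1 rises to a double bond, and O2-C4, C1-C10 and C9-N6 each drop to a single bond. Signs aside, the labelled atoms bear about as much charge at the transition state as at the reactant end of the path. In every 100 steps computed alike whose labelled atoms bear about as much charge, signs aside, at the transition state, acetonitrile in the conductor-like model lowers the barrier in 46, raises it in 18 and leaves it about the same in 36: this step belongs to the 36 with about the same barrier; in SMD acetonitrile lowers this step's barrier.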